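What can be read off the structures as drawn comes first: which groups sit on the reacting atoms, and which sit next to them. The reaction is `[Cl:1][C:8][Cl:5].FC(F)(F)[C:6]#[C:3]C1CCC1>>FC(F)(F)[C:6]1=[C:3](C2CCC2)[C@:8]1([Cl:1])[Cl:5]`. As drawn, from left to right, this step is an addition of a singlet carbene to an alkyne (a cyclopropene forms).

The left-hand side holds two molecules. One is dichlorocarbene: a carbon atom, C8, that carries two chlorine atoms, Cl1 and Cl5, and no other substituent. The other is an alkyne whose triple bond joins C6 and C3. Neither alkyne carbon bears a hydrogen atom. C6 carries a trifluoromethyl group, and C3 carries a cyclobutyl group. The three fluorine atoms of the trifluoromethyl group stand on the carbon next to C6, and none stands on C6 itself. The cyclobutyl group is bound through a ring carbon, which bears one hydrogen atom and has two methylene neighbours in the ring. The two ends of the triple bond thus bear unlike groups as drawn. The cyclobutyl group is a four-membered ring of carbon atoms, and it is drawn the same on both sides of the reaction.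

Two bonds form, C8-C6 and C8-C3, and no bond is drawn as breaking. C8 is the one atom that enters both new bonds, and each alkyne carbon enters one of them. C6-C3, a triple bond on the left, stands as a double bond on the right. The product holds a three-membered ring. The atoms of that ring are C8, C6 and C3. On the right-hand side C8 bears Cl1 and Cl5 and is joined to both C6 and C3, four single bonds in all. Every group stays on the atom that carried it on the left: the trifluoromethyl group on C6, the cyclobutyl group on C3. No formal charge is drawn on either side. The drawing records the two ends of the path; the distances from C8 to the alkyne carbons at the saddle point, and the share of each bond's change made by then, belong to the calculation.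

Counted from the complex of the two partners, the energies are electronic, at B3LYP-D3(BJ)/def2-SVP in the gas phase; how far a bond has come is measured by the share made of its change in Wiberg bond order from end to end of the path. The barrier comes to 4.2 kcal/mol, the reaction energy to -66.3 kcal/mol. At the saddle point C8-C6 measures 2.61 Å (bond order 0.23) and C8-C3 measures 2.16 Å (bond order 0.27). At the saddle point the two forming bonds have come 24% of their way on the mean; its class, 207 steps computed alike, has a median of 27%, with eight of ten from 20% to 36%: this step lies inside that span. Of these steps the half with a reaction energy of -55.8 kcal/mol or under has its saddle points at a median of 25%, the other half at 32%: in this class the bonds have come less far at the saddle points of the more downhill steps; this step is of the more downhill half. Three classes, computed alike and ordered by their median reaction energies, each with that median and, behind it, the median of how far the bonds have come at its saddle points: this step's own class, 207 steps: -55.8 kcal/mol, 27%; 53 steps of the kind a [2+2] cycloaddition of a ketene with an alkene to a cyclobutanone: -28.4 kcal/mol, 41%; 54 steps of the kind a [2+2] cycloreversion of a 4-alkylidene beta-lactone to two ketenes: +24.5 kcal/mol, 57%. Eight of ten or more of the steps of this step's class keep within 9 points of its median; allow for as much on a next step of the class; less far the more downhill that next step is.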